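`O=[C:5]1[C@@H:3]2[CH:8]=[CH:2][C@:9](C(F)(F)F)([O:11]1)[CH:10]=[C:6]2C(F)(F)F`

Which bonds have to be made and broken among C3, C5, C9 and O11 on the way across `O=[C:5]1[C@@H:3]2[CH:8]=[CH:2][C@:9](C(F)(F)F)([O:11]1)[CH:10]=[C:6]2C(F)(F)F>>O=[C:5]=[O:11].FC(F)(F)[c:9]1[cH:2][cH:8][cH:3][c:6](C(F)(F)F)[cH:10]1`?

The step drawn here, read from left to right, is a retro-Diels-Alder loss of carbon dioxide from the bicyclic adduct of a 2-pyrone and an alkyne.

What stands on the left? One molecule, `O=[C:5]1[C@@H:3]2[CH:8]=[CH:2][C@:9](C(F)(F)F)([O:11]1)[CH:10]=[C:6]2C(F)(F)F`, a bridged bicyclic lactone. Its two bridgeheads are C3 and C9, and C5 and O11 form the lactone bridge between them. C5 carries the carbonyl oxygen, C3 carries a hydrogen, and C9 carries a trifluoromethyl group. A second trifluoromethyl group sits on C6.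

What stands on the right? Two molecules: carbon dioxide, `O=[C:5]=[O:11]`, and a benzene with two trifluoromethyl groups, `FC(F)(F)[c:9]1[cH:2][cH:8][cH:3][c:6](C(F)(F)F)[cH:10]1`. These groups sit on C9 and C6, and C10 is the ring carbon between them.

Which bonds are gone? Two bonds break, C3-C5 and C9-O11, and these are the two links that tie the lactone bridge to the bridgeheads. The stereocentres at C3 and C9 are gone on the right as well.

Which bonds are new? No pair of atoms that stands apart on the left is bonded on the right. C5, O11 and the carbonyl oxygen make up the carbon dioxide, and O11-C5 rises to a double bond. C8-C2 and C6-C10 are drawn double on the left, while C3-C8, C3-C6, C2-C9 and C9-C10 are drawn single. On the right, each of these is a bond of the benzene ring.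

The class is one in which one molecule becomes two; both reaction energies are differences between the separate, relaxed molecules of the two sides, product side less reactant side; energies, geometries and harmonic frequencies alike come from B3LYP-D3(BJ)/def2-SVP, gas phase. In electronic energy the reaction energy is -50.3 kcal/mol, with zero-point energy -52.0 kcal/mol: this step's correction comes to -1.7 kcal/mol. Zero-point energy is what vibrations hold even at absolute zero; one molecule ends as two, so some vibrations have turned into free motion, and the product side holds less zero-point energy. Across all classes, over 8,144 computed steps in which one molecule becomes two (none larger than 24 non-hydrogen atoms), -3.8 kcal/mol is the median correction, and from -5.0 kcal/mol to -2.4 kcal/mol lie four in five; where no class is known, take 3.8 kcal/mol off the electronic reaction energy and keep a margin of 1.4 kcal/mol. The 367 steps counted for this class have their median correction at -2.1 kcal/mol, and four in five of the corrections lie between -2.4 kcal/mol and -1.6 kcal/mol; the step told here stands inside that range. The finer rule puts the reaction energy with zero-point energy of a further step of the class at its electronic reaction energy less 2.1 kcal/mol, margin 0.5 kcal/mol, as far as that range reaches from the median; a margin here is on the correction alone, not on the reaction energy's own accuracy. On this step, by the count of molecules alone, -50.3 kcal/mol less 3.8 kcal/mol gives -54.1 kcal/mol, 2.1 kcal/mol from the computed -52.0 kcal/mol: outside the count's margin of 1.4 kcal/mol. By the class's rule the estimate is -50.3 kcal/mol less 2.1 kcal/mol, or -52.4 kcal/mol: a gap of 0.4 kcal/mol to the computed -52.0 kcal/mol, inside that rule's margin of 0.5 kcal/mol; the nearer estimate is the class's.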